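Bonds to keep track of in `C[S@@:9]([CH2:7][CH3:4])=[N:1]S(=O)(=O)c1ncco1>>[CH2:4]=[CH2:7].C[S:9][NH:1]S(=O)(=O)c1ncco1`: H4-N1, H4-C4 and C7-S9. The step drawn here, read from left to right, is a syn elimination of a sulfilimine over five centres, the nitrogen taking the beta hydrogen, giving an alkene and a sulfenamide.

Left side, one molecule: the sulfilimine `[CH3:4][CH2:7][S@:9](C)=[N:1]S(=O)(=O)c1ncco1`. S9 has three partners: a methyl group, the ethyl group through C7, and N1 through a drawn double bond. The drawing gives S9 a defined configuration. C7 is a methylene carbon, and C4 is the methyl end of the ethyl group, with H4 as one of its three hydrogens. N1 carries no hydrogen on this side. Its other partner is a sulfonyl sulfur with two oxo groups, and that sulfur is joined to an oxazole ring at the carbon between the ring nitrogen and the ring oxygen.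

Right side, two molecules. One is ethene `[CH2:4]=[CH2:7]`, made of C4 and C7 with two hydrogens each. The other is the sulfenamide `C[S:9][NH:1]S(=O)(=O)c1ncco1`, in which S9 has the methyl group and a single bond to N1, and N1 bears the former H4 and the sulfonyl group. H4-N1 is the new bond. H4-C4 breaks, C7-S9 breaks, and C4-C7 rises to a double bond. No formal charges are drawn on either side.

All energies are electronic energies in the gas phase; reaction energies are differences between the separate, relaxed molecules of the two sides; one set of geometries, optimised at B3LYP-D3(BJ)/def2-SVP, serves both levels. This step's reaction energy reads 9.6 kcal/mol at M06-2X/def2-TZVP and 10.4 kcal/mol at ωB97M-V/def2-TZVP: the reaction energy shifts by +0.8 kcal/mol. For this class (39 counted steps), the same change of level shifts the reaction energy by +1.1 kcal/mol in the median, by +0.5 kcal/mol to +1.5 kcal/mol in eight of ten; among those counted, this step lies inside that span. For a further step of this class, the class's rule gives its reaction energy at ωB97M-V/def2-TZVP as the one at M06-2X/def2-TZVP plus 1.1 kcal/mol, with a margin of 0.6 kcal/mol (how far the span above reaches from its median); that margin is on the change of level alone. For this step the rule yields 9.6 kcal/mol plus 1.1 kcal/mol, that is 10.7 kcal/mol; the calculation at ωB97M-V/def2-TZVP has 10.4 kcal/mol, a gap of 0.3 kcal/mol, inside the margin.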